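Which groups sit on or next to the reacting atoms of `CC(=O)O[C:2]([CH2:3][CH2:9][CH:4]=[CH2:8])=[CH2:7]>>CC(=O)O[C:2](=[CH2:3])[CH2:7][CH2:8][CH:4]=[CH2:9]`? An acetoxy group sits on C2, bound through its ester oxygen, and C2 carries the double bond to the methylene end C7. C2 also holds C3, a methylene group, and C3 is joined to C9, another methylene group. C9 is bonded to C4, which bears one hydrogen and the double bond to the methylene end C8. The acetyl part of the ester carries no reacting atom.

How do the two double bonds stand to each other? The chain C7, C2, C3, C9, C4, C8 has six carbons, with a double bond at each end of it. The single bond C9-C3 stands in the middle of that chain, and the two methylene ends C7 and C8 are the atoms that can meet.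

Which bonds change? C8-C7 forms, a new bond between the two methylene ends. C9-C3 breaks. C4-C9 rises to a double bond, and C3-C2 rises to a double bond. C8-C4 drops to a single bond, and C2-C7 drops to a single bond.

What does the product look like? C2 still bears the acetoxy group and now has its double bond to C3, which has become a methylene end. C7 and C8 are the two methylene groups of the chain, and C9 is the methylene end of the double bond at C4. With the labels set aside, the product is the same molecule as the reactant, so the step only exchanges the roles of the atoms.

What shape do the reacting atoms take at the saddle point? In the optimised transition state they form a ring of six atoms, and that ring is a boat.

Each number in a solvent rests on single points at the gas-phase geometries, in electronic energy at B3LYP-D3(BJ)/def2-SVP, and is set against the gas phase; the barrier is counted from the minimum at the reactant end of the path; up to 0.5 kcal/mol counts as about the same.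

The calculation finds a barrier of 38.2 kcal/mol in the gas phase.

Acetonitrile raises the barrier by 0.5 kcal/mol in the conductor-like model and raises it by 0.6 kcal/mol in SMD: the first counts as about the same as in the gas phase.

Toluene raises the barrier by 0.3 kcal/mol in the conductor-like model and raises it by 0.3 kcal/mol in SMD: both count as about the same as in the gas phase.

Between the two solvents in the conductor-like model the barrier differs by 0.2 kcal/mol, which counts as about the same.

By charge is meant the IAO charge.

As drawn, the labelled atoms are the chain carbons C2, C3, C4, C7, C8 and C9, and the bonds that change at them are C8-C7, C9-C3, C4-C9, C3-C2, C8-C4 and C2-C7.

At the transition state the labelled atoms bear about as much charge, signs aside, as at the reactant end of the path: within 0.10 e.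

Take the 8,461 steps computed alike whose labelled atoms bear about as much charge, signs aside, at the transition state, within 0.10 e: in every 100 of them acetonitrile in the conductor-like model lowers the barrier in 54, leaves it about the same in 33 and raises it in 13; this step is among the 33 with about the same barrier; in SMD acetonitrile raises this step's barrier.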